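At the reactant end of the path stand two separate molecules. One is `C/[N:2]=[N+:6](/C)[O-:9]`. There N2 carries a methyl group and is double-bonded to N6, and N6 carries another methyl group and O9. The other molecule is `CO[CH:4]=[CH2:1]`. Here C1 is a methylene end, double-bonded to C4, and C4 bears the methoxy group.

The product is `CO[C@@H:4]1[O:9][N:6](C)[N:2](C)[CH2:1]1`, a ring of five atoms. Walking round it, one goes from C4 to O9, from O9 to N6, from N6 to N2, from N2 to C1, and from C1 back to C4. The methoxy group is still on C4, and each of the two nitrogens keeps its methyl group.

Reading the two drawings against each other gives the list of changes. Two bonds form: N2-C1 joins one nitrogen to the methylene end, and O9-C4 joins the oxygen to the carbon with the methoxy group. N2-N6 drops to a single bond, and C1-C4 drops to a single bond. In the calculation the reacting atoms of the transition state form a ring of five atoms, and its shape is endo.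

Three things are open. Where on the path does the transition state lie? How high is it? And do the two new bonds change together or one after the other?

Following the path calls for two conventions. Unless something else is named, an energy here is an electronic energy at B3LYP-D3(BJ)/def2-SVP in the gas phase, and a barrier is counted from the complex of the two partners. The bond orders are of Wiberg's kind, in the IAO basis.

The atoms to watch are the two pairs that the product joins: N2 with C1, and O9 with C4. 47% into the stretch of the path in which the bonds change, the electronic energy at B3LYP-D3(BJ)/def2-SVP in the gas phase stands at 28.9 kcal/mol above the complex of the two partners; N2-C1 is 2.03 Å long (bond order 0.48), O9-C4 is 2.06 Å long (0.37).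

So where does the transition state lie? In the calculation, the transition state comes at 47% of the stretch of the path in which the bonds change. How does that stand in terms of the bonds themselves? Judged by how far the bond changes have come, the transition state is central.

How high is the pass between the two ends? The calculation reaches it with a barrier in electronic energy above the complex of the two partners at B3LYP-D3(BJ)/def2-SVP in the gas phase that comes to 28.9 kcal/mol. Beside it stands a barrier in electronic energy above the complex of the two partners at ωB97M-V/def2-TZVP//B3LYP-D3(BJ)/def2-SVP in the gas phase that comes to 32.5 kcal/mol.

Now the question of sequence. Does the path break up into separate events, one for each new bond? Along the path the bonds change in one stage. Each of the two new bonds also has its own mark on the stretch. N2-C1 is half changed at 48% of the stretch of the path in which the bonds change, and O9-C4 is half changed at 57% of that stretch.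

What remains is the product side of the pass, on the way to the ring of five atoms. The same two pairs are the ones to look at again, N2 with C1 and O9 with C4. 76% into the stretch of the path in which the bonds change, the electronic energy at B3LYP-D3(BJ)/def2-SVP in the gas phase stands at 14.1 kcal/mol above the complex of the two partners; N2-C1 is 1.70 Å long (bond order 0.85), O9-C4 is 1.79 Å long (0.68).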